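This is the reaction as drawn: `CC[C:5](O)([OH:8])[CH2:7]C.[O:4]=[NH:2]>>CC[C:5](O)=[O:8].C[CH2:7][NH:2][OH:4]`. At first sight the forecaster thought of a concerted six-centre fragmentation. Partner A is `CC[C:5](O)([OH:8])[CH2:7]C`, which bears H8, C5, C7 and O8, and partner B is `[NH:2]=[O:4]`, which bears N2 and O4.

I take the drawn bonds one at a time. C5 carries two hydroxyl groups and two ethyl arms. C7 is the methylene carbon of one arm. Two bonds must break: C7-C5 and H8-O8. Two bonds must form: N2-C7 and O4-H8. C5-O8 rises to a double bond. N2-O4 drops to a single bond. I walk round the reacting atoms: C7, C5, O8, H8, O4, N2, and back to C7. That is a ring of six atoms. On the product side C5 sits in a carboxylic acid, and the ethyl group stands on nitrogen. I commit to that reading and move on.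

Now the forecaster's reasoning. The forecaster thought of an ene-type group transfer in which a saturated carbon would migrate in place of a hydrogen. The forecaster reasoned that carbon would be a poor migrating atom. It reasoned that the C7-C5 bond would be strong and directional. It thought that a tetrahedral carbon could not bridge two atoms well. The forecaster expected the bond-switching at C7 to be the costly part. It argued that the second hydroxyl on C5 should help the developing carbonyl. It thought the proton transfer from O8 to O4 should be easy. The forecaster judged these helpers to weigh less than the alkyl transfer. The forecaster guessed one figure for the barrier from all this.

The forecaster expected the C7-C5 bond to be stretched at the transition state. It expected the N2-C7 bond to stand at a similar distance. The forecaster reasoned that the heavy-atom changes should be roughly synchronous. The forecaster concluded that the transition state should sit centrally between reactant and product.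

I write those items down. Now I open the calculation, item by item.

I begin at the saddle point. The path runs in one stage, and the saddle point has a single imaginary frequency of 667i cm-1.

Energies come next. Unless something else is named, an energy here is an electronic energy at M06-2X/def2-TZVP on geometries from B3LYP-D3(BJ)/def2-SVP in the gas phase, and a barrier is counted from the complex of the two partners. How high is the climb? Keeping the structures of the saddle point and of the minima on both sides as B3LYP-D3(BJ)/def2-SVP gave them, the barrier in electronic energy above the complex of the two partners in the gas phase is 55.2 kcal/mol at B3LYP-D3(BJ)/def2-SVP, 66.2 kcal/mol at ωB97M-V/def2-TZVP and 64.7 kcal/mol at M06-2X/def2-TZVP. The blind forecast of 50.0 kcal/mol for the barrier in electronic energy above the complex of the two partners at M06-2X/def2-TZVP//B3LYP-D3(BJ)/def2-SVP in the gas phase came out 14.7 kcal/mol too low. Past the saddle point comes a reaction energy in electronic energy between the minima at the two ends of the path at M06-2X/def2-TZVP//B3LYP-D3(BJ)/def2-SVP in the gas phase that comes to -28.8 kcal/mol.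

I go to the geometry now. The carbon-carbon bond is my next stop, with C7-C5 measuring 1.54 Å at the reactant end of the path and C7-C5 measuring 2.28 Å at the transition state. The forecast of 2.15 Å for C7-C5 came out 0.13 Å too short, which counts as a hit. The new bond to nitrogen ends up with N2-C7 measuring 1.46 Å at the product end of the path, and the saddle point has N2-C7 measuring 2.21 Å at the transition state. The forecast of 2.15 Å for N2-C7 came out 0.06 Å too short, which counts as a hit. I turn to H8. On the O8 side I find H8-O8 measuring 0.97 Å at the reactant end of the path and H8-O8 measuring 1.07 Å at the transition state. On the O4 side I find O4-H8 measuring 1.36 Å and O4-H8 measuring 0.98 Å at the product end of the path.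

What does the imaginary mode move? Of the stretching of the four forming and breaking bonds in the imaginary mode, O4-H8 makes up 55%. Of the stretching of the four forming and breaking bonds in the imaginary mode, H8-O8 makes up 22%.

Now I want charges and bond orders. Charges are IAO charges and bond orders are Wiberg bond orders in the IAO basis, at B3LYP-D3(BJ)/def2-SVP. Partner A has given up 0.18 e of charge at the transition state, and partner B has taken up 0.18 e of charge at the transition state. The frontier orbitals sit beside that: the gap from the HOMO of partner B to the LUMO of partner A at B3LYP-D3(BJ)/def2-SVP, 7.5 eV, is larger than the gap from the HOMO of partner A to the LUMO of partner B at B3LYP-D3(BJ)/def2-SVP, 4.4 eV. O4 has a charge of -0.21 e on O4 at the reactant end of the path and a charge of -0.31 e on O4 at the transition state.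

I look at the bonds at the saddle point. For the breaking pair, the bond order of C7-C5 at the transition state, 0.41, is smaller than that of H8-O8, 0.58. For the forming pair, the bond order of N2-C7 at the transition state, 0.35, is larger than that of O4-H8, 0.29. The two bonds that change order show a C5-O8 bond order of 1.24 at the transition state and an N2-O4 bond order of 1.54.

How far has each bond come? C7-C5 has made 58% of its change in bond order, and N2-C7 has made 35% of its change in bond order. By this measure the heavy-atom changes are less synchronous than the forecaster expected, with the breaking of C7-C5 ahead. O4-H8 has made 33% of its change in bond order, and H8-O8 has made 32% of its change in bond order. On average the four forming and breaking bonds stand at 39% of their change in bond order. The blind forecast that the transition state would be central does not hold: this is an early transition state.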